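How high is the barrier of the step `CSc1ccc([N:2]=[N+:4]=[N-:5])cc1.C[C:8]#[CH:1]>>CSc1ccc(-[n:2]2[n:4][n:5][c:8](C)[cH:1]2)cc1`, and how does its number depend on what is counted? In the azide, N2 bears the benzene ring, whose para position carries the methylthio group, while N4 is the central nitrogen and N5 the terminal one. In the alkyne, C1 carries a hydrogen and C8 carries the methyl group. The two new bonds are N2-C1 and N5-C8. The product as drawn holds a five-membered ring of three nitrogens and two carbons.

As drawn, from left to right, this step is a 1,3-dipolar cycloaddition of an azide to an alkyne.

The forecaster reasoned that the two partners were poorly matched in their electronic demands. The forecaster judged that neither partner carried a strongly activating group. It reasoned that bending the alkyne and the azide would cost energy before the new ring gave any stabilisation. The forecaster expected a barrier typical of an unactivated pair. The forecaster reasoned that two pi bonds would be traded for two new sigma bonds, and that the new ring would make the step exothermic.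

Now the barrier itself. Unless something else is named, barriers are counted from the separated molecules and given in electronic energy, in the gas phase, at ωB97M-V/def2-TZVP//B3LYP-D3(BJ)/def2-SVP. The calculation places the saddle point at a barrier of 20.9 kcal/mol in electronic energy above the separated molecules at ωB97M-V/def2-TZVP//B3LYP-D3(BJ)/def2-SVP in the gas phase. The blind forecast of 25.0 kcal/mol for the barrier in electronic energy above the separated molecules at ωB97M-V/def2-TZVP//B3LYP-D3(BJ)/def2-SVP in the gas phase turned out 4.1 kcal/mol too high.

The kinds of energy come next, beginning with the vibrations. Zero-point energy gives a barrier of 21.7 kcal/mol in electronic energy with zero-point energy above the separated molecules at ωB97M-V/def2-TZVP//B3LYP-D3(BJ)/def2-SVP in the gas phase. Enthalpy gives a barrier of 21.3 kcal/mol in enthalpy above the separated molecules at ωB97M-V/def2-TZVP//B3LYP-D3(BJ)/def2-SVP in the gas phase. The harmonic free energy comes out as a barrier of 32.3 kcal/mol in free energy (harmonic, 1 atm) above the separated molecules at ωB97M-V/def2-TZVP//B3LYP-D3(BJ)/def2-SVP in the gas phase. On the molar standard state, the same treatment yields a barrier of 30.5 kcal/mol in free energy (harmonic, 1 M) above the separated molecules at ωB97M-V/def2-TZVP//B3LYP-D3(BJ)/def2-SVP in the gas phase.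

The treatment of low modes after Grimme places each vibration's entropy between that of a harmonic oscillator and that of a free rotor, closer to the rotor the softer the vibration, and leaves zero-point energy and enthalpy harmonic. That treatment yields a barrier of 33.2 kcal/mol in free energy (low modes after Grimme, 1 atm) above the separated molecules at ωB97M-V/def2-TZVP//B3LYP-D3(BJ)/def2-SVP in the gas phase. Its molar counterpart is a barrier of 31.3 kcal/mol in free energy (low modes after Grimme, 1 M) above the separated molecules at ωB97M-V/def2-TZVP//B3LYP-D3(BJ)/def2-SVP in the gas phase.

The geometries now stay fixed while the level varies, and the barrier in electronic energy above the separated molecules in the gas phase, always with the saddle point and the minima on both sides as optimised at B3LYP-D3(BJ)/def2-SVP, comes to 15.2 kcal/mol at B3LYP-D3(BJ)/def2-SVP, 13.7 kcal/mol at B3LYP-D3(BJ)/6-31G(d), 19.5 kcal/mol at ωB97X-D/def2-SVP, 22.9 kcal/mol at ωB97X-D/def2-TZVP and 20.9 kcal/mol at ωB97M-V/def2-TZVP. Each level can also be placed beside the one used for the geometry. First, set against B3LYP-D3(BJ)/def2-SVP, B3LYP-D3(BJ)/6-31G(d)//B3LYP-D3(BJ)/def2-SVP lowers the barrier, counted from the separated molecules, by 1.5 kcal/mol; both barriers are in electronic energy in the gas phase. Next, set against B3LYP-D3(BJ)/def2-SVP, ωB97X-D/def2-SVP//B3LYP-D3(BJ)/def2-SVP raises the barrier, counted from the separated molecules, by 4.3 kcal/mol; both barriers are in electronic energy in the gas phase. Finally, set against B3LYP-D3(BJ)/def2-SVP, ωB97X-D/def2-TZVP//B3LYP-D3(BJ)/def2-SVP raises the barrier, counted from the separated molecules, by 7.7 kcal/mol; both barriers are in electronic energy in the gas phase.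

Solvent enters last, through four continuum models. First, at B3LYP-D3(BJ)/def2-SVP, in electronic energy, a conductor-like polarizable continuum model of toluene in place of the gas phase raises the barrier, counted from the separated molecules, by 1.1 kcal/mol. Second, at B3LYP-D3(BJ)/def2-SVP, in electronic energy, the SMD (solvation model based on density) continuum model of toluene in place of the gas phase moves the barrier, counted from the separated molecules, by 0.1 kcal/mol: the two values count as about the same. Third, at B3LYP-D3(BJ)/def2-SVP, in electronic energy, a conductor-like polarizable continuum model of acetonitrile in place of the gas phase raises the barrier, counted from the separated molecules, by 1.9 kcal/mol. Fourth, at B3LYP-D3(BJ)/def2-SVP, in electronic energy, the SMD (solvation model based on density) continuum model of acetonitrile in place of the gas phase moves the barrier, counted from the separated molecules, by 0.8 kcal/mol: the two values count as about the same.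

The step leads to the product. The path ends with a reaction energy of -67.6 kcal/mol in electronic energy between the minima at the two ends of the path at ωB97M-V/def2-TZVP//B3LYP-D3(BJ)/def2-SVP in the gas phase. The geometry's own level gives a reaction energy of -65.3 kcal/mol in electronic energy between the minima at the two ends of the path at B3LYP-D3(BJ)/def2-SVP in the gas phase. The separate molecules show a reaction energy of -71.2 kcal/mol in electronic energy between the separate, relaxed molecules of the two sides at ωB97M-V/def2-TZVP//B3LYP-D3(BJ)/def2-SVP in the gas phase. The blind forecast of -62.0 kcal/mol for the reaction energy in electronic energy between the separate, relaxed molecules of the two sides at ωB97M-V/def2-TZVP//B3LYP-D3(BJ)/def2-SVP in the gas phase turned out 9.2 kcal/mol too high.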